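The groups on the reacting atoms can be read off the reaction as drawn, `[CH2:4]=[N+:3]=[N-:9].COc1ccc(S(=O)(=O)[C:1]#[N:7])cc1>>COc1ccc(S(=O)(=O)[C:1]2=[N:7][N:9]=[N:3][CH2:4]2)cc1`. C1 is the carbon of a cyano group and carries a sulfonyl group through a carbon-sulfur bond; C4 carries two hydrogens beside N3. As drawn, from left to right, this step is a 1,3-dipolar cycloaddition of a diazo compound to a nitrile.

The left side holds two molecules. One is diazomethane, `[CH2:4]=[N+:3]=[N-:9]`, a chain of three heavy atoms: the methylene carbon C4, the central nitrogen N3 with a formal positive charge, and the terminal nitrogen N9 with a formal negative charge. The other is `COc1ccc(S(=O)(=O)[C:1]#[N:7])cc1`, a sulfonyl cyanide. Its sulfur bears two oxygens, the cyano carbon C1 and a benzene ring, and that ring has a methoxy group para to the sulfur. N7 is the nitrogen of the cyano group, triply bonded to C1, with no further neighbour.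

The right side holds a single molecule, `COc1ccc(S(=O)(=O)[C:1]2=[N:7][N:9]=[N:3][CH2:4]2)cc1`. Two bonds form: C4-C1 joins the methylene carbon to the cyano carbon, and N9-N7 joins the terminal nitrogen of the diazo unit to the cyano nitrogen. The atoms C1, N7, N9, N3 and C4 make up a five-membered ring, in which the three nitrogens stand in a row. N3 and N9 carry no formal charge on this side. C4-N3 drops to a single bond. C1-N7, triple on the left, is drawn double in the ring.

Electronic energies in the gas phase are used throughout; a reaction energy is the difference between the separate, relaxed molecules of the two sides; the geometries come from B3LYP-D3(BJ)/def2-SVP and stay the same at both levels. For this step the calculation gives a reaction energy of -15.9 kcal/mol at B3LYP/def2-SVP and of -21.5 kcal/mol at B3LYP-D3(BJ)/def2-SVP: a shift of -5.6 kcal/mol. For this class (63 counted steps), the median shift is -6.5 kcal/mol, with eight of ten between -8.5 kcal/mol and -5.0 kcal/mol; this step is among those counted and lies inside that span. As to a further step of the class, the reaction energy at B3LYP-D3(BJ)/def2-SVP is estimated as the one at B3LYP/def2-SVP less 6.5 kcal/mol, usually to within 2.0 kcal/mol (how far that span reaches from its median); the margin is on the shift between the two levels alone, not on how accurate either level is. For this step the rule yields -15.9 kcal/mol less 6.5 kcal/mol, that is -22.4 kcal/mol; the value computed at B3LYP-D3(BJ)/def2-SVP is -21.5 kcal/mol, a gap of 0.9 kcal/mol, inside the margin.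

How often such an estimate holds was counted on some computed cases of the class; for further cases it may hold less often.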